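Bonds to make in `O=C1CC[N+:2](=[CH2:9])[N-:8]1.Br[C:3]#[CH:1]>>O=C1CC[N:2]2[CH2:9][C:3](Br)=[CH:1][N:8]12`: C9-C3 and N8-C1. Nothing drawn breaks outright. C9-N2 drops to a single bond, and C3-C1 goes from triple to double. The step drawn here, read from left to right, is a 1,3-dipolar cycloaddition of an azomethine imine to an alkyne.

Reading the left side: a five-membered ring holds N2 and N8 as neighbours, with the formal plus on N2, the formal minus on N8, and the methylene carbon C9 double-bonded to N2. The alkyne carries bromine on C3 and hydrogen on C1. In the product, N2, C9, C3, C1 and N8 make a second five-membered ring that shares N2 and N8 with the old one, bromine stays on C3, and both formal charges are gone.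

The saddle point and the minima on both sides were optimised at B3LYP-D3(BJ)/def2-SVP. Every other level below is a single point on those geometries. How high is the barrier, what is the reaction energy, and how far do those two numbers differ from level to level?

What follows is electronic energy at B3LYP-D3(BJ)/def2-SVP in the gas phase, with each barrier counted from the separated molecules, wherever nothing else is named. The saddle point comes with a 4.9 kcal/mol barrier in electronic energy above the separated molecules at B3LYP-D3(BJ)/def2-SVP in the gas phase. The whole step comes to a -65.8 kcal/mol reaction energy in electronic energy between the separate, relaxed molecules of the two sides at B3LYP-D3(BJ)/def2-SVP in the gas phase.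

Now one change at a time. Take the dispersion term off and the saddle point carries an 11.9 kcal/mol barrier in electronic energy above the separated molecules at B3LYP/def2-SVP//B3LYP-D3(BJ)/def2-SVP in the gas phase. The step overall stands at a -59.5 kcal/mol reaction energy in electronic energy between the separate, relaxed molecules of the two sides at B3LYP/def2-SVP//B3LYP-D3(BJ)/def2-SVP in the gas phase. At B3LYP-D3(BJ)/def2-SVP, in electronic energy, the D3(BJ) dispersion term lowers the barrier, counted from the separated molecules, by 7.0 kcal/mol.

Keep the dispersion term and swap the basis set, and the calculation gives a 3.5 kcal/mol barrier in electronic energy above the separated molecules at B3LYP-D3(BJ)/6-31G(d)//B3LYP-D3(BJ)/def2-SVP in the gas phase. For the step overall the figure is a -66.3 kcal/mol reaction energy in electronic energy between the separate, relaxed molecules of the two sides at B3LYP-D3(BJ)/6-31G(d)//B3LYP-D3(BJ)/def2-SVP in the gas phase. In electronic energy in the gas phase, the change from B3LYP-D3(BJ)/def2-SVP to B3LYP-D3(BJ)/6-31G(d)//B3LYP-D3(BJ)/def2-SVP lowers the barrier, counted from the separated molecules, by 1.4 kcal/mol.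

Now other functionals, one after another: the first puts a 3.8 kcal/mol barrier in electronic energy above the separated molecules at PBE0-D3(BJ)/def2-SVP//B3LYP-D3(BJ)/def2-SVP in the gas phase on the saddle point. The whole step comes out as a -74.8 kcal/mol reaction energy in electronic energy between the separate, relaxed molecules of the two sides at PBE0-D3(BJ)/def2-SVP//B3LYP-D3(BJ)/def2-SVP in the gas phase. In electronic energy in the gas phase, the change from B3LYP-D3(BJ)/def2-SVP to PBE0-D3(BJ)/def2-SVP//B3LYP-D3(BJ)/def2-SVP lowers the barrier, counted from the separated molecules, by 1.1 kcal/mol.

The next one puts a 7.4 kcal/mol barrier in electronic energy above the separated molecules at ωB97X-D/def2-SVP//B3LYP-D3(BJ)/def2-SVP in the gas phase on the saddle point. Beside it stands a -72.0 kcal/mol reaction energy in electronic energy between the separate, relaxed molecules of the two sides at ωB97X-D/def2-SVP//B3LYP-D3(BJ)/def2-SVP in the gas phase. In electronic energy in the gas phase, the change from B3LYP-D3(BJ)/def2-SVP to ωB97X-D/def2-SVP//B3LYP-D3(BJ)/def2-SVP raises the barrier, counted from the separated molecules, by 2.5 kcal/mol.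

Last, functional and basis set both change in one move, and here the saddle point has a 10.2 kcal/mol barrier in electronic energy above the separated molecules at M06-2X/def2-TZVP//B3LYP-D3(BJ)/def2-SVP in the gas phase. The step overall is a -60.2 kcal/mol reaction energy in electronic energy between the separate, relaxed molecules of the two sides at M06-2X/def2-TZVP//B3LYP-D3(BJ)/def2-SVP in the gas phase. In electronic energy in the gas phase, the change from B3LYP-D3(BJ)/def2-SVP to M06-2X/def2-TZVP//B3LYP-D3(BJ)/def2-SVP raises the barrier, counted from the separated molecules, by 5.3 kcal/mol.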